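`C[C:6]1=[CH:8][CH:4]=[CH:9]C1.O=C[C:5](Br)=[CH2:3]`

Two bonds have to be made: C6-C3 forms and C9-C5 forms, and nothing in either molecule is broken outright. The carbon atoms C6, C8, C4 and C9 belong to the diene `C[C:6]1=[CH:8][CH:4]=[CH:9]C1`, a five-membered ring in which C6 carries a methyl group and C9 a hydrogen. The atoms C3 and C5 are the two ends of the alkene in `O=C[C:5](Br)=[CH2:3]`; C3 is the methylene end, while C5 bears both the bromine atom and the aldehyde group. As the new bonds close, C6-C8 drops to a single bond, C4-C9 drops to a single bond and C3-C5 drops to a single bond, whereas C8-C4 rises to a double bond. The product `C[C@:6]12C[C@H:9]([CH:4]=[CH:8]1)[C@:5](Br)(C=O)[CH2:3]2` is bicyclic, with the methyl group on the bridgehead C6 and the bromine atom and the aldehyde group on C5 next to the other bridgehead, C9. At the saddle point the reacting atoms form a ring of six atoms, the approach is endo, and the bromo aldehyde is s-cis.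

The saddle point and the minima on both sides were optimised at B3LYP-D3(BJ)/def2-SVP in the gas phase; each of the other levels was then applied as a single point on those structures. Two questions remain open. How does the barrier of this one step respond when the energy is evaluated at another level? And how high is it at each of them? A convention is needed for the energies: barriers are counted from the separated molecules; unless something else is named they are given in electronic energy, in the gas phase, at B3LYP-D3(BJ)/def2-SVP.

The shifts come before the barriers, starting with the level that keeps the name of the geometry's own level except for its correction term. For this saddle point, in electronic energy in the gas phase, the change from B3LYP-D3(BJ)/def2-SVP to B3LYP/def2-SVP//B3LYP-D3(BJ)/def2-SVP raises the barrier, counted from the separated molecules, by 11.2 kcal/mol. Next comes the level with the other basis set, and here, in electronic energy in the gas phase, the change from B3LYP-D3(BJ)/def2-SVP to B3LYP-D3(BJ)/6-31G(d)//B3LYP-D3(BJ)/def2-SVP moves the barrier, counted from the separated molecules, by 0.4 kcal/mol, which counts as about the same. The remaining level is taken up in turn, where, in electronic energy in the gas phase, the change from B3LYP-D3(BJ)/def2-SVP to PBE0-D3(BJ)/def2-SVP//B3LYP-D3(BJ)/def2-SVP lowers the barrier, counted from the separated molecules, by 2.4 kcal/mol.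

How high, then, is the barrier itself in each case? Computed at the geometry's own level, the step has a barrier in electronic energy above the separated molecules at B3LYP-D3(BJ)/def2-SVP in the gas phase that comes to 4.8 kcal/mol. The single point that comes next in the order yields a barrier in electronic energy above the separated molecules at B3LYP/def2-SVP//B3LYP-D3(BJ)/def2-SVP in the gas phase that comes to 16.0 kcal/mol. With the other basis set the calculation finds a barrier in electronic energy above the separated molecules at B3LYP-D3(BJ)/6-31G(d)//B3LYP-D3(BJ)/def2-SVP in the gas phase that comes to 4.4 kcal/mol. The remaining single point assigns the step a barrier in electronic energy above the separated molecules at PBE0-D3(BJ)/def2-SVP//B3LYP-D3(BJ)/def2-SVP in the gas phase that comes to 2.4 kcal/mol.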